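Two bonds have to break in `FC(F)(F)[C:5]1=[C:8](Cl)[CH2:4][C:6](=[O:7])[CH2:1]1>>[O+:7]#[C-:6].FC(F)(F)[C:5]([C:8](Cl)=[CH2:4])=[CH2:1]`: C4-C6 and C1-C6. Both run to C6, the carbonyl carbon of the five-membered ring, and C6 leaves with O7 as carbon monoxide. No bond forms between atoms that were apart.

The other changes lie in bonds that stay. C4-C8 rises to a double bond, C5-C1 rises to a double bond, and C8-C5 drops to a single bond. C6-O7 rises to a triple bond. The trifluoromethyl group stays on C5 and the chlorine stays on C8. The step drawn here, read from left to right, is a cheletropic loss of carbon monoxide from a cyclic ketone to a diene.

Where was the saddle point found? The saddle point and the minima on both sides were optimised at B3LYP-D3(BJ)/def2-SVP in the gas phase. The other two levels here are single points on those geometries.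

How high does the saddle point lie above the ketone at the level of the geometry? Energies are given in electronic energy at B3LYP-D3(BJ)/def2-SVP in the gas phase, unless something else is named, and a barrier is counted from the reactant at its lowest located minimum. The calculation gives a barrier of 54.8 kcal/mol in electronic energy above the reactant at its lowest located minimum at B3LYP-D3(BJ)/def2-SVP in the gas phase. And what of the two sides of the step? They come out with a reaction energy in electronic energy between the separate, relaxed molecules of the two sides at B3LYP-D3(BJ)/def2-SVP in the gas phase that comes to 29.5 kcal/mol.

What do these numbers come to with another basis set on the same functional? The saddle point now has a barrier of 53.1 kcal/mol in electronic energy above the reactant at its lowest located minimum at B3LYP-D3(BJ)/6-31G(d)//B3LYP-D3(BJ)/def2-SVP in the gas phase. In electronic energy in the gas phase, the change from B3LYP-D3(BJ)/def2-SVP to B3LYP-D3(BJ)/6-31G(d)//B3LYP-D3(BJ)/def2-SVP lowers the barrier, counted from the reactant at its lowest located minimum, by 1.7 kcal/mol. The two sides of the step now have a reaction energy in electronic energy between the separate, relaxed molecules of the two sides at B3LYP-D3(BJ)/6-31G(d)//B3LYP-D3(BJ)/def2-SVP in the gas phase that comes to 29.5 kcal/mol.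

And with another functional on the basis set of the geometry? Here the saddle point has a barrier of 62.2 kcal/mol in electronic energy above the reactant at its lowest located minimum at PBE0-D3(BJ)/def2-SVP//B3LYP-D3(BJ)/def2-SVP in the gas phase. In electronic energy in the gas phase, the change from B3LYP-D3(BJ)/def2-SVP to PBE0-D3(BJ)/def2-SVP//B3LYP-D3(BJ)/def2-SVP raises the barrier, counted from the reactant at its lowest located minimum, by 7.4 kcal/mol. The two sides of the step here come out with a reaction energy in electronic energy between the separate, relaxed molecules of the two sides at PBE0-D3(BJ)/def2-SVP//B3LYP-D3(BJ)/def2-SVP in the gas phase that comes to 40.0 kcal/mol. Outside that comparison, ωB97M-V/def2-TZVP, which benchmarks usually find more accurate, gives this step a reaction energy of +24.3 kcal/mol on the same geometries.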